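The forecaster thought at once of a cycloaddition closing a ring in one go. I follow that thought before I look at any number.

I read the structures for myself. Partner A is `[CH2:1]=[CH:9][C:7](=[CH2:4])F`, which bears C1, C4, C7 and C9, and partner B is `CO[C:5]1=[CH:8]CCC1=O`, which bears C5 and C8. The whole change is `F[C:7]([CH:9]=[CH2:1])=[CH2:4].CO[C:5]1=[CH:8]CCC1=O>>CO[C@:5]12C(=O)CC[C@H:8]1[CH2:1][CH:9]=[C:7](F)[CH2:4]2`. Two new bonds are needed. C1-C8 forms. C4-C5 forms. The fluorine stands on C7. The methoxy group stands on C5, and C5 is joined to the carbonyl carbon of the five-membered ring. C8 bears a hydrogen.

Now the forecaster's reasoning. The forecaster reasoned that the carbonyl group pulls electron density mainly from C8. It expected C8 to be the site where the diene end bites, and it expected the new bond there to be the tighter of the two at the saddle point. The forecaster argued that C5 is a poorer place to bond, since it carries the methoxy group, sits next to the carbonyl and becomes a carbon with four carbon or oxygen neighbours. The bond to C5 should therefore be the looser one. The forecaster thought that the fluorine changes the diene ends only mildly, so that the unevenness would come from the ring ketone.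

Then the barrier. The forecaster judged that a plain diene with an enone would be a fairly easy case. It reasoned that the methoxy group should blunt the appetite of the double bond for electrons, and that building the crowded carbon at C5 would cost extra. It also expected the exo arrangement to bring no help from the carbonyl. The forecaster concluded that the climb would lie somewhat above the middle of the common range.

And the position of the saddle point. The forecaster judged it central, since one bond should be developed while the other would only be starting.

Enough of that. I go to the geometry. The reacting atoms form a ring of six atoms at the exo saddle point. In the optimised structure I find C1-C8 at 1.98 Å at the transition state. On this distance, the forecast of 2.15 Å for C1-C8 was 0.17 Å too long. The other contact comes next, and the same structure has C4-C5 at 2.73 Å. The forecast of 2.45 Å for C4-C5 was 0.28 Å too short.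

I commit to the lengths and ask how far the bonding has come. A word on terms: the bond orders are of Wiberg's kind, in the IAO basis and the charges are IAO charges, at B3LYP-D3(BJ)/def2-SVP. By that count C1-C8 stands at 52% of its change in bond order at the transition state, and C4-C5 stands at 16% of its change in bond order. I also note that the two forming bonds have made 34% of their change in bond order on average. Where, then, does the saddle point sit on the way from reactants to product? The blind forecast that the transition state would be central does not hold: the saddle point is early.

Only the energy is left. The convention comes before the number: what follows is electronic energy at ωB97M-V/def2-TZVP on geometries from B3LYP-D3(BJ)/def2-SVP in the gas phase wherever nothing else is named, with each barrier counted from the separated molecules. The geometry level itself yields a barrier of 12.4 kcal/mol in electronic energy above the separated molecules at B3LYP-D3(BJ)/def2-SVP in the gas phase. The refined single point leaves me with a barrier of 21.3 kcal/mol in electronic energy above the separated molecules at ωB97M-V/def2-TZVP//B3LYP-D3(BJ)/def2-SVP in the gas phase. For the height of the climb, the blind forecast of 25.0 kcal/mol for the barrier in electronic energy above the separated molecules at ωB97M-V/def2-TZVP//B3LYP-D3(BJ)/def2-SVP in the gas phase was 3.7 kcal/mol too high.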